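`C/[CH:4]=[CH:2]/[CH:1]=[CH2:5].N#C[C:7]#[C:9]C#N`

What happens to the barrier of this cycloaddition when the methyl group on C4 of the diene is replaced by a trifluoromethyl group?

Let us begin with the drawing: `C/[CH:4]=[CH:2]/[CH:1]=[CH2:5].N#C[C:7]#[C:9]C#N>>C[C@H:4]1[CH:2]=[CH:1][CH2:5][C:7](C#N)=[C:9]1C#N`. The diene `[CH2:5]=[CH:1]/[CH:2]=[CH:4]/C` carries its methyl group on C4, and the alkyne `N#C[C:7]#[C:9]C#N` carries a cyano group on each of C7 and C9. In the other member the diene is `[CH2:5]=[CH:1]/[CH:2]=[CH:4]/C(F)(F)F`, with the trifluoromethyl group on that same C4. So the group stands directly on an atom that gains a bond. Two bonds form, C5-C7 and C4-C9, and the product `C[C@H:4]1[CH:2]=[CH:1][CH2:5][C:7](C#N)=[C:9]1C#N` has a ring of six atoms. Between the old diene ends, C1-C2 rises to a double bond, while C1-C5 and C2-C4 drop to single bonds; in the alkyne, C7-C9 drops from a triple to a double bond.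

The forecaster reasoned that the two cyano groups would make the alkyne strongly electron-poor. It reasoned that the barrier should then fall as the diene became more electron-rich and rise as it became more electron-poor. A methyl group on C4 would raise the diene's occupied frontier orbital, and a trifluoromethyl group would pull density out of the diene and lower that orbital. The forecaster concluded that the methyl member would have the lower barrier. It guessed a size for the gap between the two barriers.

Unless something else is named, an energy here is an electronic energy at ωB97M-V/def2-TZVP on geometries from B3LYP-D3(BJ)/def2-SVP in the gas phase and a barrier is counted from the separated molecules. The blind forecast that the methyl member would have the lower barrier holds: the barrier in electronic energy above the separated molecules at ωB97M-V/def2-TZVP//B3LYP-D3(BJ)/def2-SVP in the gas phase for the trifluoromethyl member, 20.3 kcal/mol, is higher than that for the methyl member, 14.4 kcal/mol. On the size of that gap, the blind forecast of 4.0 kcal/mol for the gap by which the methyl member would lie below the other, both barriers taken in electronic energy above the separated molecules at ωB97M-V/def2-TZVP//B3LYP-D3(BJ)/def2-SVP in the gas phase, came out 1.9 kcal/mol too small, which counts as a hit. Stated as one difference, the barrier in electronic energy above the separated molecules at ωB97M-V/def2-TZVP//B3LYP-D3(BJ)/def2-SVP in the gas phase of the trifluoromethyl member lies 5.9 kcal/mol above that of the methyl member.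

Now to each member's transition state. The charges are IAO charges and the bond orders are of Wiberg's kind, in the IAO basis, at B3LYP-D3(BJ)/def2-SVP. The change was made on C4, and that atom comes up for inspection next. At this end of the diene, the charge on C4 at the transition state of the trifluoromethyl member, -0.16 e, is more negative than that at the transition state of the methyl member, -0.06 e. At the other terminus, which bonds to C7, the charge on C5 at the transition state of the methyl member, -0.25 e, is more negative than that at the transition state of the trifluoromethyl member, -0.22 e. The alkyne end that bonds to C4 gives C9 with a charge of -0.06 e at the transition state of the methyl member and C9 with a charge of -0.04 e at the transition state of the trifluoromethyl member. The two members are about the same in the mean share of their change in bond order that the two forming bonds have made and the charge on C7, all at the transition state.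

How evenly do the two new bonds come on? The synchronicity at the transition state of the trifluoromethyl member, 0.90, is larger than that at the transition state of the methyl member, 0.69. C5-C7 is further along than C4-C9 at the transition state of the methyl member. As for the position along the path, the transition state is early in both members.

Where the step ends, the reaction energy in electronic energy between the separate, relaxed molecules of the two sides at ωB97M-V/def2-TZVP//B3LYP-D3(BJ)/def2-SVP in the gas phase for the trifluoromethyl member, -68.1 kcal/mol, is higher than that for the methyl member, -70.1 kcal/mol. Finally, the barrier in electronic energy above the separated molecules at B3LYP-D3(BJ)/def2-SVP in the gas phase for the trifluoromethyl member, 15.3 kcal/mol, is higher than that for the methyl member, 8.7 kcal/mol.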